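`C[NH:9][CH:4](C)[NH:7][CH3:3]`

What does a methyl group in place of the hydrogen on N9 do to a step in which N9 itself exchanges one carbon partner for another? The two reactants are `C[NH:9][CH:4](C)[NH:7][CH3:3]`, the hydrogen member, and `C[N:9](C)[CH:4](C)[NH:7][CH3:3]`, the methyl member. In both, the carbon C4 carries two nitrogen atoms, N7 and N9, and N7 carries the methyl carbon C3. The products of the hydrogen member are `[H]/[N:7]=[CH:4]\C` and `C[NH:9][CH3:3]`; the methyl member gives the same imine beside `C[N:9](C)[CH3:3]`. Reading reactant against products, C3-N9 forms, C3-N7 breaks and C4-N9 breaks, while C4-N7 rises to a double bond. The four reacting atoms C3, N7, C4 and N9 make up a ring of four atoms at the transition state.

The varied group therefore sits directly on a reacting atom: N9 takes part in the new bond to C3 and in the breaking bond to C4. How high is the barrier in each member? How does each bond to N9 stand at the saddle point? What charge does N9 carry there?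

For the energies, what follows is electronic energy at B3LYP-D3/TZVP in the gas phase wherever nothing else is named, with each barrier counted from the reactant as the data set optimised it on its own. The energies are the RGD1 data set's own, at B3LYP-D3/TZVP; the set assigned each saddle point to its reaction with a trained classifier and reports no path followed from any of them at a DFT level; bond orders and charges are ours, at B3LYP-D3(BJ)/def2-SVP on the data set's geometries. For the barriers the computed result is that from the hydrogen member to the methyl member the barrier in electronic energy at B3LYP-D3/TZVP in the gas phase (above the reactant as the data set optimised it on its own) goes down by 1.5 kcal/mol, from 83.8 kcal/mol to 82.3 kcal/mol.

The transition states are described by bond orders and charges: by bond order is meant the Wiberg bond order in the IAO basis, by charge the IAO charge, at B3LYP-D3(BJ)/def2-SVP on the data set's geometries. The bonds to ask about at once are the two at N9, the atom that bears the varied group. For the hydrogen member, at the transition state of the hydrogen member, C3-N9 is further along than C4-N9. For the methyl member, C3-N9 is further along than C4-N9 at the transition state of the methyl member. The remaining breaking bond, C3-N7, releases the methyl carbon that N9 receives, and it can be set against C4-N9 in the same manner. In the calculation, at the transition state of the hydrogen member, C3-N7 is further along than C4-N9, and at the transition state of the methyl member, C4-N9 is less advanced than C3-N7. On the position of the saddle point between the two sides, the transition state is early in both members.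

Next comes the charge on the substituted nitrogen itself: the charge on N9 at the transition state of the methyl member, -0.10 e, is more positive than that at the transition state of the hydrogen member, -0.24 e. For the other descriptors of the saddle point, the two members are about the same in the mean share of their change in bond order that the three forming and breaking bonds have made, the charge on C3, the charge on N7, the charge on C4 and the synchronicity, all at the transition state.

Where does the step finish in energy? On the product side, the reaction energy in electronic energy at B3LYP-D3/TZVP in the gas phase (between the molecules of the two sides, each as the data set optimised it on its own) for the methyl member, 11.9 kcal/mol, is lower than that for the hydrogen member, 13.3 kcal/mol.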